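Put the structure in front of you, `C[C:8](N)([NH2:2])[CH2:4][CH2:5][CH2:9]O`, and listen to the forecaster's first thought. The forecaster pictured a six-membered cycle of reacting atoms in which six electrons shift at once. It reasoned that the step belongs to the retro-ene family, but that a further sigma bond would have to give where such a step normally shifts a pi bond.

What did that mean for the height of the barrier? The forecaster argued that two strong carbon-carbon single bonds would have to be weakened in the same transition state. It thought that the only compensation would come from the two growing double bonds and the new bond from carbon to hydrogen, and that these would be incomplete at the saddle point. The forecaster judged that the two amino groups and the methyl group on C8 should help somewhat, since the fragment that departs would be a stabilised amidine. It reasoned that the hydrogen transfer would be the easy part and that the double carbon-carbon rupture would be the hard part. From this the forecaster expected a barrier above that of a simple retro-ene.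

And the geometry? The forecaster expected C8-C4 to be stretched a good deal while still interacting. It pictured H2 sitting roughly between N2 and C9, so that N2-H2 would be clearly lengthened. With every bond thought to be about equally made and unmade, the forecaster concluded that the transition state would be central.

Now read the drawing yourself. N2-H2 breaks, C9-H2 forms, C8-C4 breaks and C9-C5 breaks. Three molecules result: `[H]/[N:2]=[C:8](\C)N`, `[CH3:9]O` and `[CH2:5]=[CH2:4]`. The atoms H2, N2, C8, C4, C5 and C9 make up the ring of six at the saddle point.

Where do the atoms stand there? The calculation gives C9-H2 at 1.81 Å and N2-H2 at 1.06 Å and C8-C4 at 2.41 Å and C9-C5 at 2.34 Å at the transition state. Before you look at bond orders, note the convention: charges are IAO charges and bond orders are Wiberg bond orders in the IAO basis, at B3LYP-D3(BJ)/def2-SVP on the data set's geometries. For the two breaking carbon-carbon bonds of the ring the calculation gives a C8-C4 bond order of 0.25 at the transition state and a C9-C5 bond order of 0.40. On the hydrogen side it gives an N2-H2 bond order of 0.75 and a C9-H2 bond order of 0.14. How far has each bond come? For the carbon skeleton: C8-C4 stands at 74% of its change in bond order, and C9-C5 stands at 61% of its change in bond order. For the hydrogen: N2-H2 stands at 18% of its change in bond order, and C9-H2 stands at 14% of its change in bond order. Setting skeleton against hydrogen: C8-C4 is further along than N2-H2 at the transition state. The bonds have thus advanced less evenly than the forecaster guessed in taking them all to be about equally made and unmade. Over the ring as a whole, the four forming and breaking bonds have made 42% of their change in bond order on average at the transition state.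

Now you need energies, and with them a convention: barriers are counted from the reactant as the data set optimised it on its own; unless something else is named they are given in electronic energy, in the gas phase, at B3LYP-D3/TZVP. The RGD1 data set reports no path followed from this saddle point at a DFT level; it assigned the saddle point to this reaction with a trained classifier; the energies, at B3LYP-D3/TZVP, are the set's own, and the bond orders and charges are ours, at B3LYP-D3(BJ)/def2-SVP on the set's geometries. How high is the saddle point? The calculation gives a barrier in electronic energy at B3LYP-D3/TZVP in the gas phase (above the reactant as the data set optimised it on its own) that comes to 94.3 kcal/mol. Between the two sides it gives a 36.4 kcal/mol reaction energy in electronic energy at B3LYP-D3/TZVP in the gas phase (between the molecules of the two sides, each as the data set optimised it on its own). For the back reaction it gives a 58.0 kcal/mol reverse barrier in electronic energy at B3LYP-D3/TZVP in the gas phase (above the separate products, each as the data set optimised it on its own).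

That leaves the verdicts, item by item. On the barrier: the blind forecast of 62.0 kcal/mol for the barrier in electronic energy at B3LYP-D3/TZVP in the gas phase (above the reactant as the data set optimised it on its own) came out 32.3 kcal/mol too low. On the bond from nitrogen to hydrogen: the blind forecast of 1.30 Å for N2-H2 at the transition state came out 0.24 Å too long. On the carbon-carbon bond at C8: the forecast of 2.20 Å for C8-C4 came out 0.21 Å too short. On the place of the saddle point between the two sides: the blind forecast that the transition state would be central holds: this is a central transition state.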